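Bonds first, in the step as drawn: `Fc1ccc([C:8](C[C@@H]2CCCN(CC3CC3)C2)=[O:2])cc1.[MnH:3]<-1<-2(<-[C-]#[O+])(<-[P:7](CC[NH:5]1CC[P:1]2(C)C)(C)C)<-[C-]#[O+]>>[Mn+:3]<-1<-2(<-[C-]#[O+])(<-[P:1](C)(CC[NH:5]1CC[P:7]2(C)C)C)<-[C-]#[O+].Fc1ccc([C@H:8](C[C@@H]2CCCN(CC3CC3)C2)[O-:2])cc1`. As the drawing has it, C8-H3 forms while Mn3-H3 breaks. H3 is the atom to watch, and it starts on the metal. What happens here is the shift of a hydride from a pincer complex of manganese to a carbonyl group, as far as the ion pair. For reading the metal side, an arrow in the drawing is a bond whose two electrons come from the ligand. OrbMol v2 (a neural network potential) provided both energies and geometries.

Now to what sits on the metal. The ligands of Mn3 at the start include two carbon monoxide ligands and an amine pincer with two dimethylphosphino arms. The pincer grips Mn3 through P1, N5 and P7, with a two-carbon bridge from N5 to each phosphorus, giving a pair of five-membered chelate rings. N5 also carries H5, and H3 completes the set on Mn3. The other partner is a ketone: C8 carries O2, a fluorophenyl ring and a methylene leading to a piperidine ring, whose nitrogen bears a cyclopropylmethyl group.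

The drawing leaves some things open. How do the partners stand in the first minimum, before anything moves? The two drawn molecules lie together as one complex at the start. Which spin state do the electrons take? All three points were treated as singlets. What can we say of distances at the two ends? No bond lengths are given for the start and the end, as too few were checked.

Now H3 in flight. C8-H3 is 1.64 Å at the saddle, and Mn3-H3 is 1.72 Å in the transition structure. O2-C8 is 1.25 Å at the transition state. What is H5 doing meanwhile? At the saddle point N5-H5 measures 1.03 Å, and O2···H5 comes to 1.77 Å at the saddle point. Does the pincer keep its grip on the metal? Mn3-N5 is 2.14 Å at the saddle point, and Mn3-P1 stands at 2.26 Å in the transition structure. At the saddle point Mn3-P7 comes to 2.25 Å.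

The drawing finishes on a cationic manganese complex and an alkoxide, with the former H3 on C8 and a new stereocentre there. How do these two relate in the second minimum? At the end H5 is still on N5 and holds O2, and the two ions lie together as a pair. And where does H3 stand towards its old partner? At the end H3 still bridges to Mn3, although the drawing gives no bond.

Now the energies. OrbMol v2 aims to copy ωB97M-V/def2-TZVPD; a small network taught at this level on like steps corrected the electronic energies. Zero-point energy is left out of the electronic energies, and a hydrogen moves in this step. Energies are gas-phase electronic energy, counted from the starting minimum. On its way over, the hydride crosses a saddle point 7.0 kcal/mol above the start. The start is one located arrangement of the partners, in one conformer, which need not be the lowest. Counted from the start, the final form is 3.3 kcal/mol higher.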